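Start from the drawings, the one thing that needs no trust. In `C=C[N:6]=[N+:2]=[N-:3].COC[CH:1]=[C:8](C)C>>C=C[N:6]1[N:2]=[N:3][C@H:1](COC)[C:8]1(C)C` the alkene carbon C1 carries the methoxymethyl group and C8 carries two methyl groups, while N6 of the azide carries a vinyl group. Two bonds form, N6-C8 and N3-C1, and the product holds a ring of five atoms. In `C=C[N:6]=[N+:2]=[N-:3].CCO[CH:1]=[C:8](C)C>>C=C[N:6]1[N:2]=[N:3][C@@H:1](OCC)[C:8]1(C)C` the azide and C8 stay as they were, and C1 carries the ethoxy group, its oxygen bonded straight to C1. The one change sits on C1, an atom that gains a bond. In the methoxymethyl group a carbon stands between that atom and the oxygen.

What should that change do? One would expect the lone pair of the ethoxy oxygen to conjugate with the double bond and to push electron density onto C8. The forecaster reasoned that this push would align with the bonds being formed and would stabilise the transition state, but it was mistaken about the alignment, since the electron-rich C8 bonds to N6, the nucleophilic end of the azide. The forecaster judged that the oxygen of the methoxymethyl group could not donate into the double bond from one carbon away. It concluded that the ethoxy member would have the lower barrier by an amount set by that donation.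

Energies are given in electronic energy at ωB97M-V/def2-TZVP//B3LYP-D3(BJ)/def2-SVP in the gas phase and a barrier is counted from the separated molecules, unless something else is named. The blind forecast that the ethoxy member would have the lower barrier does not hold: the barrier in electronic energy above the separated molecules at ωB97M-V/def2-TZVP//B3LYP-D3(BJ)/def2-SVP in the gas phase for the ethoxy member, 22.4 kcal/mol, is higher than that for the methoxymethyl member, 19.7 kcal/mol. Stated from one member to the other, the barrier in electronic energy above the separated molecules at ωB97M-V/def2-TZVP//B3LYP-D3(BJ)/def2-SVP in the gas phase of the ethoxy member lies 2.7 kcal/mol above that of the methoxymethyl member. On the size of the gap, the blind forecast of 3.0 kcal/mol for the gap by which the ethoxy member would lie below the other, both barriers taken in electronic energy above the separated molecules at ωB97M-V/def2-TZVP//B3LYP-D3(BJ)/def2-SVP in the gas phase, came out 5.7 kcal/mol too large.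

What has to be known next is where the bonds stand at each saddle point. The change sits on C1. The question goes then to N3-C1, the new bond at that atom. For the progress of the bonds, bond orders are Wiberg bond orders in the IAO basis, at B3LYP-D3(BJ)/def2-SVP. The two members are about the same in the N3-C1 distance, the share of its change in bond order that N6-C8 has made and the share of its change in bond order that N3-C1 has made, all at the transition state.

And N6-C8, the bond at the neighbour of C1? N6-C8 at the transition state of the methoxymethyl member, 2.24 Å, is longer than that bond at the transition state of the ethoxy member, 2.20 Å. Inside each member the two distances can be set side by side: N6-C8 at the transition state of the methoxymethyl member, 2.24 Å, is longer than N3-C1, 2.13 Å, and N3-C1 at the transition state of the ethoxy member, 2.14 Å, is shorter than N6-C8, 2.20 Å. Where on the path do these saddle points lie? In the calculation, the transition state is early in both members.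

Where does the step end? The reaction energy in electronic energy between the separate, relaxed molecules of the two sides at ωB97M-V/def2-TZVP//B3LYP-D3(BJ)/def2-SVP in the gas phase for the methoxymethyl member, -32.3 kcal/mol, and that for the ethoxy member, -31.9 kcal/mol, are about the same.

Does the order of the two barriers depend on the method? The barrier in electronic energy above the separated molecules at B3LYP-D3(BJ)/def2-SVP in the gas phase for the ethoxy member, 14.9 kcal/mol, is higher than that for the methoxymethyl member, 12.4 kcal/mol.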